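`C/[N+:9]([CH2-:3])=[CH:4]/C#N.C[C:6](C=O)=[CH2:5]>>C[N:9]1[CH2:3][CH2:5][C@:6](C)(C=O)[C@@H:4]1C#N`

`C/[N+:9]([CH2-:3])=[CH:4]/C#N.CC(=O)[C:6](C)=[CH2:5]>>CC(=O)[C@:6]1(C)[C@H:4](C#N)[N:9](C)[CH2:3][CH2:5]1`

One class holds both reactions shown: taken from left to right as drawn, either one is a 1,3-dipolar cycloaddition of an azomethine ylide to an alkene.

Both reactions have one and the same azomethine ylide on the left-hand side: a negatively charged methylene end C3 on the positively charged nitrogen N9, which carries a methyl group and is double-bonded to C4, and C4 bears a cyano group. Beside this ylide stands an alkene whose methylene carbon C5 is double-bonded to C6, and C6 carries a methyl group and the carbonyl group that separates the members. The right-hand side of each reaction is a single neutral molecule with a five-membered ring of N9, C3, C5, C6 and C4. Two bonds form, C4-C6 and C3-C5, in the formyl member and the acetyl member alike. No connection between atoms is gone; C6-C5 drops to a single bond, and the carbon-nitrogen double bond of the ylide appears as a single bond in the ring. The one changed group is the formyl group of the formyl member, which is an acetyl group in the acetyl member. On both sides of each reaction it stands directly on C6, an atom whose bonds change: on the left on the alkene carbon, on the right on the ring carbon joined to C4 and C5.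

Structures are not part of the comparison: reactants and products are those optimised at B3LYP-D3(BJ)/def2-SVP for both levels; two reaction energies within 1.0 kcal/mol of each other are too close to call; otherwise the more negative one is named as the lower; both reaction energies are defined alike: the difference between the separate, relaxed molecules of the two sides, with the left-hand side subtracted; the four reaction energies are electronic energies, computed for the gas phase.

The formyl member's reaction energy at B3LYP-D3(BJ)/def2-SVP amounts to -50.9 kcal/mol, the acetyl member's to -53.0 kcal/mol; the difference comes to 2.1 kcal/mol, and the lower value belongs to the acetyl member.

At ωB97M-V/def2-TZVP, -58.5 kcal/mol is computed as the reaction energy of the formyl member, -60.1 kcal/mol as that of the acetyl member; the difference comes to 1.6 kcal/mol, and the lower value belongs to the acetyl member.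

Run the acetyl member's reaction forwards and the formyl member's backwards, on paper: the energy of that exchange is the acetyl member's reaction energy less the formyl member's.

The step from B3LYP-D3(BJ)/def2-SVP to ωB97M-V/def2-TZVP changes the reaction energy of the formyl member by -7.6 kcal/mol and that of the acetyl member by -7.1 kcal/mol; with its sign, the difference is -2.1 kcal/mol before and -1.6 kcal/mol after the change, 0.5 kcal/mol apart.

For this class the count runs over 381 pairs, which draw on 354 reactions: by size, reaction energies shift by 6.8 kcal/mol in the median and differences change by 0.6 kcal/mol; eight in ten differences change by no more than 1.3 kcal/mol; a lower member can be named at B3LYP-D3(BJ)/def2-SVP in 298 pairs: at ωB97M-V/def2-TZVP the same member is lower in 265, the other in 1, and the call is too close in 32; this pair was itself counted.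

Looking ahead to the next pair of this class, no correction is applied: the difference at B3LYP-D3(BJ)/def2-SVP is taken over at ωB97M-V/def2-TZVP, and eight times out of ten that misses by 1.3 kcal/mol or less; the lower member stays the lower in 265 of 298 pairs that can be ranked; for a single reaction energy the median shift is 6.8 kcal/mol, two times the difference's 0.6 kcal/mol or more; agreement between the two settings is counted; the accuracy of either level is a separate matter.

This pair: a change of 0.5 kcal/mol in the difference, within the 1.3 kcal/mol that covers eight pairs in ten; at B3LYP-D3(BJ)/def2-SVP as at ωB97M-V/def2-TZVP, the lower reaction energy belongs to the acetyl member.

How often such an estimate holds was counted on some computed cases of the class; for further cases it may hold less often.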